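`[CH:3]#[N+:2][NH-:8].CC(C)O[CH:6]=[CH2:1]`

Start with what sits on the reacting atoms. The three-atom partner, a nitrile imine, carries one hydrogen on C3, one hydrogen on N8, and no other group. The second partner, isopropyl vinyl ether, has its isopropoxy group on C6, joined through the ether oxygen, with one hydrogen beside it, while C1 is a methylene end with two hydrogens. Drawn out, the reaction is `[CH:3]#[N+:2][NH-:8].CC(C)O[CH:6]=[CH2:1]>>CC(C)O[C@H:6]1[NH:8][N:2]=[CH:3][CH2:1]1`.

Read the left side atom by atom. C3 is triply bonded to N2, N2 bears a formal plus charge, N8 bears a formal minus charge, and N2 and N8 are joined by a single bond. C1 and C6 share the double bond of the vinyl group, and the oxygen on C6 takes no part in the bond changes as drawn.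

Now the right side. C3 is bonded to C1, and N8 is bonded to C6, so the carbon end of the nitrile imine ends up on the methylene end, and its nitrogen end ends up on the carbon with the isopropoxy group. Walk around the product from C6 to N8, N2, C3, C1 and back to C6, and you have a five-membered ring. Two bonds form and none breaks. No hydrogen moves: N8 keeps its hydrogen, C3 keeps its hydrogen, and C1 keeps both of its own. The formal charges on N2 and N8 are gone in the product, and C6 is a stereocentre as drawn. The isopropoxy group stays on C6 as a ring substituent, next to N8.

How high is the barrier on the way to this product?

Each number in a solvent rests on single points at the gas-phase geometries, in electronic energy at B3LYP-D3(BJ)/def2-SVP, and is set against the gas phase; the barrier is counted from the complex of the two partners; up to 0.5 kcal/mol counts as about the same.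

The calculation gives this step a barrier of 9.4 kcal/mol in the gas phase.

Acetonitrile raises the barrier by 0.5 kcal/mol in the conductor-like model and leaves it unchanged to the tenth of a kcal/mol in SMD: both count as about the same as in the gas phase.

Toluene raises the barrier by 0.3 kcal/mol in the conductor-like model and lowers it by 0.2 kcal/mol in SMD: both count as about the same as in the gas phase.

In the conductor-like model the barrier comes out about the same in acetonitrile and in toluene: 0.2 kcal/mol apart.

The charges are IAO charges.

The labelled atoms are C3, N2 and N8 of the nitrile imine and C1 and C6 of the vinyl ether, and at them C3-C1 and N8-C6 form, C3-N2 goes from a triple to a double bond, and C1-C6 drops to a single bond.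

At the transition state the labelled atoms bear 0.14 e less charge, signs aside, than at the reactant end of the path.

In every 100 steps computed alike whose labelled atoms bear over 0.10 e less charge, signs aside, at the transition state, acetonitrile in the conductor-like model lowers the barrier in 31, raises it in 33 and leaves it about the same in 36: this step belongs to the 36 with about the same barrier; in SMD acetonitrile leaves this step's barrier about the same.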